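`COC(OC)[C@@H:5]1[O:6][C:4](=O)[C:9]1(C)C`

Two bonds have to break, C9-C5 and O6-C4, and you can read them straight off the labels in `COC(OC)[C@@H:5]1[O:6][C:4](=O)[C:9]1(C)C>>COC(OC)[CH:5]=[O:6].C[C:9](C)=[C:4]=O`. The step drawn here, read from left to right, is a [2+2] cycloreversion of a beta-lactone to a ketene and a carbonyl compound. What do you start from? A four-membered ring of C5, O6, C4 and C9, closed by O6 between C5 and C4. C4 is the carbonyl carbon of the lactone, bonded to O6 and to C9. C9 carries two methyl groups. C5 carries one hydrogen and a dimethoxymethyl group, and it is the one stereocentre drawn. What do you end with? Two separate molecules. One is dimethoxyacetaldehyde: C5 is its carbonyl carbon, O6 its carbonyl oxygen, and C5-O6 rises to a double bond. C5 has three partners in the aldehyde, so the stereocentre is gone. The other molecule is dimethylketene, in which C9-C4 rises to a double bond. Is any bond new between atoms that were apart? None is: both double bonds stand between atoms already joined in the ring. All energies are electronic energies in the gas phase; reaction energies are differences between the separate, relaxed molecules of the two sides; one set of geometries, optimised at B3LYP-D3(BJ)/def2-SVP, serves both levels. From B3LYP-D3(BJ)/def2-SVP to B3LYP-D3(BJ)/def2-TZVP this step's reaction energy goes from 39.1 kcal/mol to 31.8 kcal/mol; the shift is -7.3 kcal/mol. In this class, with 167 steps counted, the shift has its median at -5.9 kcal/mol; -7.3 kcal/mol to -5.4 kcal/mol holds eight of ten; this step, one of those counted, lies at the lower end of that span. For a further step of this class, the estimate of the reaction energy at B3LYP-D3(BJ)/def2-TZVP is the value at B3LYP-D3(BJ)/def2-SVP less 5.9 kcal/mol, usually to within 1.4 kcal/mol, as far as that span reaches from the median; that margin is on the change of level alone. On this step: 39.1 kcal/mol less 5.9 kcal/mol gives 33.2 kcal/mol; at B3LYP-D3(BJ)/def2-TZVP the calculation gives 31.8 kcal/mol; 1.4 kcal/mol apart, inside the margin.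

How often such an estimate holds was counted on some computed cases of the class; for further cases it may hold less often.

With the geometries unchanged, a better level, ωB97M-V/def2-TZVP, gives this step a reaction energy of +39.9 kcal/mol.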